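`[BH3-:8][NH3+:1].COC(=O)CC[C:4](C)=[O:6]`

Two bonds have to be made, H1-O6 and H8-C4, and two have to be broken, H1-N1 and B8-H8, in the reaction `[BH3-:8][NH3+:1].COC(=O)CC[C:4](C)=[O:6]>>[BH2:8][NH2:1].COC(=O)CC[C@H:4](C)[OH:6]`. The step drawn here, read from left to right, is a transfer of two hydrogens from an amine borane to a carbonyl group.

As a synthetic chemist I start with what the drawing tells me. On the left stands `[BH3-:8][NH3+:1]`. Boron B8 carries H8 and two other hydrogens, nitrogen N1 carries H1 and two other hydrogens, and B8 is bonded to N1. As drawn, the formal minus charge is on B8 and the formal plus charge on N1. Its partner is `COC(=O)CC[C:4](C)=[O:6]`, a chain with a methyl ester at one end and a ketone at the other. Two methylene groups lie between the ester carbon and C4, and C4 carries a methyl group and a double bond to O6. The ester group bears no label and is drawn unchanged on the right.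

On the right, the former H8 is bonded to C4, the former H1 is bonded to O6, and C4-O6 drops to a single bond. That gives the alcohol `COC(=O)CC[C@H:4](C)[OH:6]`, in which C4 carries four different groups and the drawing gives it a definite handedness. The other product is `[BH2:8][NH2:1]`, with two hydrogens left on B8, two left on N1, and the two atoms still bonded to each other. So one hydrogen has to travel from boron to carbon, and another from nitrogen to oxygen.

That leaves several things I want to know. Does the path stop anywhere on the way, or does it run in one go? Where on the path does the transition state lie? How high is the climb? And H1 has to leave N1 and arrive on O6: do those two changes run together or one after the other?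

Energies and bond orders now come in. Unless something else is named, an energy here is an electronic energy at B3LYP-D3(BJ)/def2-SVP in the gas phase, and a barrier is counted from the complex of the two partners. Also, by bond order is meant the Wiberg bond order in the IAO basis. There are four bonds to watch, two for each travelling hydrogen, and I begin near the start of the stretch where they change. 2% into the stretch of the path in which the bonds change, the electronic energy at B3LYP-D3(BJ)/def2-SVP in the gas phase stands at 5.3 kcal/mol above the complex of the two partners; H1-O6 is 1.72 Å long (bond order 0.08), H8-C4 is 2.04 Å long (0.05), H1-N1 is 1.03 Å long (0.82), B8-H8 is 1.22 Å long (0.90).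

Next comes the matter of a stop on the way. On that, the path has a single stage.

Now I look for the top of the climb. The transition state lies at 42% of the stretch of the path in which the bonds change, and judged by how far the bond changes have come, the transition state is central. The same four bonds are what to read at that spot. 42% into the stretch of the path in which the bonds change, the electronic energy at B3LYP-D3(BJ)/def2-SVP in the gas phase stands at 15.2 kcal/mol above the complex of the two partners; H1-O6 is 1.34 Å long (bond order 0.32), H8-C4 is 1.35 Å long (0.45), H1-N1 is 1.17 Å long (0.57), B8-H8 is 1.39 Å long (0.48).

The height deserves its own sentence. The climb comes out as a 15.2 kcal/mol barrier in electronic energy above the complex of the two partners at B3LYP-D3(BJ)/def2-SVP in the gas phase. A second calculation gives an 18.7 kcal/mol barrier in electronic energy above the complex of the two partners at ωB97M-V/def2-TZVP//B3LYP-D3(BJ)/def2-SVP in the gas phase.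

Now I compare the two travelling hydrogens at that top. B8-H8 is further along than H1-N1 at the transition state. For each hydrogen on its own, H1-O6 and H1-N1 are about equally far along at the transition state, and at the transition state, B8-H8 and H8-C4 are about equally far along.

What about H1 over the whole path? Along the path H1-O6 and H1-N1 change together. In numbers, H1-O6 reaches half of its change at 46% of the stretch of the path in which the bonds change, and H1-N1 reaches half of its change at 46% of that stretch. On H8, B8-H8 reaches half of its change at 42% of that stretch, and H8-C4 reaches half of its change at 42% of that stretch.

The last thing to inspect is the far side of the climb, with the same four bonds in view once again. 96% into the stretch of the path in which the bonds change, the electronic energy at B3LYP-D3(BJ)/def2-SVP in the gas phase stands at 3.3 kcal/mol below the complex of the two partners; H1-O6 is 0.98 Å long (bond order 0.79), H8-C4 is 1.11 Å long (0.85), H1-N1 is 1.89 Å long (0.08), B8-H8 is 1.84 Å long (0.08).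

At 96% of that stretch the path is not yet at its end: the energy there lies 6.7 kcal/mol above the minimum at the product end of the path. The calculation finds a reaction energy in electronic energy between the minima at the two ends of the path at B3LYP-D3(BJ)/def2-SVP in the gas phase that comes to -10.0 kcal/mol.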